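In `COC(OC)[C:7]#[C:4][CH2:2][O:6][S:1]C>>COC(OC)[C:7](=[C:4]=[CH2:2])[S@:1](C)=[O:6]`, S1 carries a methyl group and is bonded to O6, O6 is bonded to the methylene carbon C2, and C2 stands on C4. C4 is triple-bonded to C7, and C7 carries a carbon with two methoxy groups.

What has to change between the two sides? C7-S1 forms and C2-O6 breaks. C4-C2 rises to a double bond, O6-S1 rises to a double bond, and C7-C4 drops to a double bond. The methyl group stays on S1, and the carbon with the two methoxy groups stays on C7. 

The step drawn here, read from left to right, is a [2,3]-sigmatropic rearrangement of a propargylic sulfenate to an allenyl sulfoxide.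

Where does the geometry come from? The saddle point and the minima on both sides were optimised at B3LYP-D3(BJ)/def2-SVP in the gas phase, and at the saddle point the reacting atoms form a ring of five atoms. Each other level is a single point on those geometries.

How high is that saddle point above the reactant, and how far does the number differ from level to level? Unless the sentence names something else, read every energy as electronic energy at B3LYP-D3(BJ)/def2-SVP in the gas phase and every barrier as measured from the reactant at its lowest located minimum. Start with the differences.

What does a change of basis set alone do to the barrier? In electronic energy in the gas phase, the change from B3LYP-D3(BJ)/def2-SVP to B3LYP-D3(BJ)/6-31G(d)//B3LYP-D3(BJ)/def2-SVP lowers the barrier, counted from the reactant at its lowest located minimum, by 1.7 kcal/mol. With the next basis set, in electronic energy in the gas phase, the change from B3LYP-D3(BJ)/def2-SVP to B3LYP-D3(BJ)/def2-TZVP//B3LYP-D3(BJ)/def2-SVP lowers the barrier, counted from the reactant at its lowest located minimum, by 4.9 kcal/mol.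

What does a change of functional alone do, with the basis set kept? In electronic energy in the gas phase, the change from B3LYP-D3(BJ)/def2-SVP to PBE0-D3(BJ)/def2-SVP//B3LYP-D3(BJ)/def2-SVP lowers the barrier, counted from the reactant at its lowest located minimum, by 1.6 kcal/mol. One level remains, and it differs from the geometry's own in functional and in basis set alike. For that level, in electronic energy in the gas phase, the change from B3LYP-D3(BJ)/def2-SVP to ωB97X-D/6-311+G(d,p)//B3LYP-D3(BJ)/def2-SVP raises the barrier, counted from the reactant at its lowest located minimum, by 2.0 kcal/mol.

With the shifts told, how high is the barrier itself at each level? On the geometries optimised at B3LYP-D3(BJ)/def2-SVP, the saddle point's and those of the minima on both sides, the barrier in electronic energy above the reactant at its lowest located minimum in the gas phase comes to 19.2 kcal/mol at B3LYP-D3(BJ)/def2-SVP, 17.5 kcal/mol at B3LYP-D3(BJ)/6-31G(d), 14.3 kcal/mol at B3LYP-D3(BJ)/def2-TZVP, 17.6 kcal/mol at PBE0-D3(BJ)/def2-SVP and 21.2 kcal/mol at ωB97X-D/6-311+G(d,p).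

And the energy between the two ends of the step, `COC(C#CCOSC)OC` and `C=C=C(C(OC)OC)[S@](C)=O`? The calculation gives a reaction energy of 4.0 kcal/mol at B3LYP-D3(BJ)/def2-SVP in the gas phase, in electronic energy, between the reactant and the product, each at its lowest located minimum. Next come a reaction energy of 1.9 kcal/mol at B3LYP-D3(BJ)/6-31G(d)//B3LYP-D3(BJ)/def2-SVP in the gas phase, in electronic energy, between the reactant and the product, each at its lowest located minimum and a reaction energy of -7.8 kcal/mol at B3LYP-D3(BJ)/def2-TZVP//B3LYP-D3(BJ)/def2-SVP in the gas phase, in electronic energy, between the reactant and the product, each at its lowest located minimum. Then come a reaction energy of 2.7 kcal/mol at PBE0-D3(BJ)/def2-SVP//B3LYP-D3(BJ)/def2-SVP in the gas phase, in electronic energy, between the reactant and the product, each at its lowest located minimum and a reaction energy of 2.8 kcal/mol at ωB97X-D/6-311+G(d,p)//B3LYP-D3(BJ)/def2-SVP in the gas phase, in electronic energy, between the reactant and the product, each at its lowest located minimum. Outside that comparison, ωB97M-V/def2-TZVP, which benchmarks usually find more accurate, gives this step a reaction energy of -4.5 kcal/mol on the same geometries. In electronic energy the step is therefore downhill, not uphill.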